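Which bonds have to be made and broken in `CC(=O)OC[C:6]1=[CH:1][N:8](C)[C:2](=[O:10])[C:7]1=[O:9]>>CC(=O)OC[C:6](/[CH:1]=[N:8]/C)=[C:7]=[O:9].[C-:2]#[O+:10]`? As drawn, from left to right, this step is a loss of carbon monoxide from a pyrrole-2,3-dione to an imidoylketene. Two bonds break, N8-C2 and C2-C7, and the drawing holds no new bond between atoms that start apart. What does the reactant look like? It is a five-membered ring of C6, C1, N8, C2 and C7, with a double bond between C6 and C1 and carbonyl groups at C2 and C7, whose oxygens are O10 and O9. What sits on those ring atoms? N8 bears a methyl group, C1 a hydrogen, and C6 the acetoxymethyl group. Where does C2 end up? It leaves with O10 as carbon monoxide, drawn with a triple bond, a formal minus charge on carbon and a formal plus charge on oxygen. And the open chain that you have left? N8-C1 rises to a double bond, which makes the imine of the chain. C6-C1 drops to a single bond. C7-C6 rises to a double bond, and C6, C7 and O9 make up the ketene. As its zero a barrier has the reactant at its lowest located minimum; the geometries are those optimised in the gas phase, and a solvent model enters by single-point energies on them; one level serves throughout, B3LYP-D3(BJ)/def2-SVP, and the energies are electronic. For this step a barrier of 44.8 kcal/mol in the gas phase stands beside one of 47.4 kcal/mol in a conductor-like polarizable continuum model of toluene; that makes a shift of +2.6 kcal/mol. Looking at all 245 counted steps of this class, eight of ten shifts lie from +2.1 kcal/mol to +3.2 kcal/mol, around a median of +2.8 kcal/mol; this step, itself counted, lies within that span. For a further step that belongs to this class, add 2.8 kcal/mol to the value in the gas phase, and the result estimates that step's barrier in the conductor-like model of toluene, plus or minus 0.7 kcal/mol, the span's greatest distance from the median; the margin takes up the spread of the shift: how near a continuum model comes to a real solvent is another matter. With this step's own numbers the rule reads 44.8 kcal/mol plus 2.8 kcal/mol, or 47.6 kcal/mol, and the calculation in the conductor-like model of toluene has 47.4 kcal/mol; the gap, 0.2 kcal/mol, lies inside the margin; with nothing added the gap would be 2.6 kcal/mol.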